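`O=c1o[cH:5][c:9](C(F)(F)F)[cH:2][cH:4]1.c1coc([C:8]#[CH:3])n1>>O=C1O[C@@H:5]2[C:9](C(F)(F)F)=[CH:2][C@H:4]1[CH:3]=[C:8]2c1ncco1`

`O=c1o[cH:5][c:9](C(F)(F)F)[cH:2][cH:4]1.CC(C)(C)[C:8]#[CH:3]>>CC(C)(C)[C:8]1=[CH:3][C@H:4]2C(=O)O[C@@H:5]1[C:9](C(F)(F)F)=[CH:2]2`

As drawn, from left to right, either reaction is a Diels-Alder reaction of a 2-pyrone with an alkyne.

The oxazol-2-yl member and the tert-butyl member share one pyrone, `O=c1[cH:4][cH:2][c:9](C(F)(F)F)[cH:5]o1`: a six-membered ring of five carbons and one oxygen, with the carbonyl carbon beside that ring oxygen and a trifluoromethyl group on C9. C5 stands next to the ring oxygen, C4 next to the carbonyl carbon, and C2 lies between C4 and C9. The alkyne of each member is terminal: C3 carries a hydrogen and C8 carries the substituent. In both members two bonds form, C4-C3 and C5-C8, and no bond breaks. C3-C8, a triple bond in the alkyne, is a double bond in the product. C4-C2 drops to a single bond, C9-C5 drops to a single bond, and C2-C9 rises to a double bond.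

The one group that is changed sits on C8, an atom that gains a bond. The oxazol-2-yl member has there a five-membered ring of one oxygen, one nitrogen and three carbons, joined through the carbon between its oxygen and nitrogen. The tert-butyl member has there a quaternary carbon with three methyl groups. Each product is a bicyclic lactone with bridgeheads C4 and C5, joined by three bridges of two atoms each: the carbonyl carbon and ring oxygen of the ester, C2 and C9, and C3 and C8.

The geometries come from B3LYP-D3(BJ)/def2-SVP for both kinds of energy, the harmonic frequencies from the same level; no lower barrier is named where the two lie within 1.0 kcal/mol; the two barriers have one kind of zero: the separated molecules; every barrier below is computed at B3LYP-D3(BJ)/def2-SVP in the gas phase; a free energy here means 298.15 K and an ideal gas at 1 atm for every molecule; the free energy, unlike the electronic energy, counts that two separate molecules give up free motion to reach one saddle point.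

The oxazol-2-yl member comes to a barrier of 13.9 kcal/mol in electronic energy, the tert-butyl member to one of 17.6 kcal/mol; the oxazol-2-yl member's is the lower by 3.7 kcal/mol.

For the oxazol-2-yl member the barrier in free energy is 28.0 kcal/mol, for the tert-butyl member it is 31.8 kcal/mol: the oxazol-2-yl member has the lower one, by 3.8 kcal/mol.

From electronic energy to free energy the oxazol-2-yl member's barrier moves by +14.1 kcal/mol and the tert-butyl member's by +14.2 kcal/mol; the tert-butyl member's barrier less the oxazol-2-yl member's makes a gap of +3.7 kcal/mol before the change and of +3.8 kcal/mol after, a move of 0.1 kcal/mol.

Taking the counted pairs of the class together, 533 pairs of 315 reactions, a single barrier moves by a median of 13.3 kcal/mol, the gap of a pair by a median of 0.6 kcal/mol, signs left aside; eight of ten gaps keep within 1.9 kcal/mol; where the gap is called in electronic energy, in 344 pairs, the order holds in free energy in 265, turns in 4 and is too close to call in 75; this pair is among those counted.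

For a further pair of this class, the gap in free energy is usually found within 1.9 kcal/mol of the gap in electronic energy; the barriers themselves move at least twice as far: 13.3 kcal/mol in the median against 0.6 kcal/mol; these numbers leave aside how near the harmonic treatment comes to the truth.

This pair's gap moves by 0.1 kcal/mol, within the 1.9 kcal/mol that eight of ten keep; the pair's order holds: the oxazol-2-yl member has the lower barrier in electronic energy and in free energy.

How often such an estimate holds was counted on some computed cases of the class; for further cases it may hold less often.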